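Four bonds have to change in `CO[C@@H:4]1[C:3](=O)[CH:6]=[C:1]1C(F)F>>CO/[CH:4]=[C:1](/C(F)F)[CH:6]=[C:3]=O`: C3-C4 breaks, C3-C6 rises to a double bond, C1-C4 rises to a double bond, and C6-C1 drops to a single bond. No bond forms between atoms that were unconnected, so the step is a ring opening. The reactant `CO[C@@H:4]1[C:3](=O)[CH:6]=[C:1]1C(F)F` is a four-membered ring of C1, C3, C4 and C6, in which C3 carries the carbonyl oxygen, C4 carries a methoxy group and one hydrogen, C6 carries one hydrogen, and C1 carries a difluoromethyl group. The ring double bond lies between C1 and C6, and the single bond between C3 and C4 joins the carbonyl carbon to the carbon bearing the methoxy group. Four electrons are redistributed: the pair of C3-C4 and the pi electron pair of C6-C1. With C3-C4 broken, C3 has two neighbours, C6 and the oxygen, and it bears a double bond to each: this is the ketene unit of `CO/[CH:4]=[C:1](\[CH:6]=[C:3]=O)C(F)F`. C4 keeps its methoxy group and its hydrogen, and its remaining carbon neighbour is C1, now joined to it by a double bond. The product is an open chain running from C4 through C1 and C6 to C3, with double, single and double bonds in turn, and the ketene oxygen at its end. C4, a stereocentre in the reactant, is an alkene carbon in the product, which has the methoxy group on the same side of the C1-C4 double bond as C6, opposite the difluoromethyl group.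

Each number in a solvent rests on single points at the gas-phase geometries, in electronic energy at B3LYP-D3(BJ)/def2-SVP, and is set against the gas phase; the barrier is counted from the minimum at the reactant end of the path; up to 0.5 kcal/mol counts as about the same. The calculation gives a barrier of 33.4 kcal/mol in the gas phase. In acetonitrile the conductor-like model raises the barrier by 1.6 kcal/mol and SMD raises it by 2.2 kcal/mol. In toluene the conductor-like model raises the barrier by 0.9 kcal/mol and SMD raises it by 1.5 kcal/mol. Of the two solvents in the conductor-like model, acetonitrile gives the higher barrier, by 0.7 kcal/mol. By charge is meant the IAO charge. The labelled atoms are, as drawn, C1, the ring carbon bearing the difluoromethyl group; C3, the carbonyl carbon; C4, the ring carbon bearing the methoxy group; and C6, the ring carbon bearing one hydrogen: at them C3-C4 breaks, C3-C6 and C1-C4 rise to double bonds, and C6-C1 drops to a single bond. At the transition state the labelled atoms bear about as much charge, signs aside, as at the reactant end of the path. Take 100 steps computed alike whose labelled atoms bear about as much charge, signs aside, at the transition state: acetonitrile in the conductor-like model lowers the barrier in 48 of them, leaves it about the same in 35 and raises it in 17; this step is among the 17 with the higher barrier; in SMD acetonitrile raises this step's barrier.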